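`[CH2:6]=[S+:3][O-:9].O=[N+]([O-])c1cccc([C:5]#[CH:8])c1>>O=[N+]([O-])c1cccc([C:5]2=[CH:8][O:9][S:3][CH2:6]2)c1`

`[CH2:6]=[S+:3][O-:9].FC(F)(F)[C:5]#[CH:8]>>FC(F)(F)[C:5]1=[CH:8][O:9][S:3][CH2:6]1`

The two reactions drawn here belong to one class: read from left to right, each is a 1,3-dipolar cycloaddition of a sulfine (a thiocarbonyl oxide) to an alkyne.

The single change between the two structures is the group on C5 of the alkyne: the 3-nitrophenyl member carries a 3-nitrophenyl ring there, and the trifluoromethyl member carries a trifluoromethyl group. This group sits directly on C5, an atom that gains a bond in the reaction. In the 3-nitrophenyl member, the nitro group stands at the meta position of the ring, away from the reacting atoms. The rest of the alkyne is common to both members: C5 is joined by a triple bond to C8, which bears one hydrogen. The sulfine is also common to both: its methylene carbon C6 is doubly bonded to the positively charged sulfur S3, which carries the negatively charged oxygen O9. In each reaction, two bonds form, C6-C5 and O9-C8, and the drawing shows no bond that breaks. C6-S3 drops to a single bond, and C5-C8 is drawn as a double bond in the product. Each product is a neutral five-membered ring of C5, C8, O9, S3 and C6, with the varied group still on C5.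

All barriers here are electronic energies in the gas phase; gaps of 1.0 kcal/mol or less are left uncalled; either member's barrier starts from the separated molecules; no structure is optimised anew for either level: the geometries are those of B3LYP-D3(BJ)/def2-SVP.

The 3-nitrophenyl member comes to a barrier of 23.4 kcal/mol at M06-2X/def2-TZVP, the trifluoromethyl member to one of 17.7 kcal/mol; the gap is 5.7 kcal/mol, and the lower barrier is the trifluoromethyl member's.

At ωB97M-V/def2-TZVP the barrier is 23.4 kcal/mol for the 3-nitrophenyl member and 17.8 kcal/mol for the trifluoromethyl member: the trifluoromethyl member has the lower one, by 5.6 kcal/mol.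

With the change of level the 3-nitrophenyl member's barrier moves by 0.0 kcal/mol and the trifluoromethyl member's by +0.1 kcal/mol; the gap, the trifluoromethyl member's barrier less the 3-nitrophenyl member's, goes from -5.7 kcal/mol to -5.6 kcal/mol: a move of 0.1 kcal/mol.

Over 566 counted pairs, made of 461 reactions of this class, 0.6 kcal/mol is the median size of a barrier's move and 0.2 kcal/mol that of a gap's; eight of ten gaps move by 0.5 kcal/mol or less; the order that is called at M06-2X/def2-TZVP, in 259 pairs, stands at ωB97M-V/def2-TZVP in 251, is turned round in none and is too close to call in 8; this pair is among those counted.

Should a further pair of this class come up, the gap at ωB97M-V/def2-TZVP is usually found within 0.5 kcal/mol of the gap at M06-2X/def2-TZVP; a single barrier is another matter: its median move, 0.6 kcal/mol, is at least twice the gap's, 0.2 kcal/mol; the 0.5 kcal/mol comes from the spread of the gaps' moves and holds nothing of the error of either level.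

With 0.1 kcal/mol, the move of this pair's gap lies within the 0.5 kcal/mol that eight of ten keep; and the order stands: the lower barrier is the trifluoromethyl member's at M06-2X/def2-TZVP and at ωB97M-V/def2-TZVP.

How often such an estimate holds was counted on some computed cases of the class; for further cases it may hold less often.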